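`C[C@H:8](c1ccco1)[C:9](=O)[CH:7]=[N+:5]=[N-:1]`

A methyl group, a hydrogen and a furan ring, joined through the ring carbon next to the ring oxygen, sit on C8 in `C[C@H:8](c1ccco1)[C:9](=O)[CH:7]=[N+:5]=[N-:1]>>C[C@H:8](c1ccco1)[CH:7]=[C:9]=O.[N:5]#[N:1]`. The step drawn here, read from left to right, is a Wolff rearrangement. The left side holds one molecule, a diazo ketone. Its carbonyl carbon C9 is bonded to C8 on one side and to C7 on the other. C7 carries one hydrogen and is double-bonded to N5, which is double-bonded in turn to the end nitrogen N1. N5 bears a formal positive charge and N1 a formal negative charge. The right side holds two molecules, both without formal charges. One is a ketene, with C9 double-bonded to the oxygen. The other is dinitrogen, with N5 and N1 joined by a triple bond. The new bond on the product side is C8-C7, which links the carbon bearing the methyl group and the furan ring to C7. Two bonds are gone: C8-C9, between that same carbon and the carbonyl carbon, and C7-N5, which separates the two nitrogens from the organic molecule. C9 has C7 as its one carbon neighbour on the right, and C9-C7 rises to a double bond. Each reaction energy is taken between the separate, relaxed molecules of the two sides; electronic energies in the gas phase are used throughout; the two levels differ in how the energy is computed, not in the structures: the geometries are those of B3LYP-D3(BJ)/def2-SVP. This step's reaction energy reads -20.6 kcal/mol at B3LYP-D3(BJ)/def2-SVP and -26.9 kcal/mol at B3LYP-D3(BJ)/def2-TZVP; the shift is -6.3 kcal/mol. Within the class, over 110 counted steps, shifts run from -6.4 kcal/mol to -5.3 kcal/mol in eight cases of ten, with a median of -5.9 kcal/mol; this step, one of those counted, lies inside that span. As to a further step of the class, its reaction energy at B3LYP-D3(BJ)/def2-SVP less 5.9 kcal/mol stands for the one at B3LYP-D3(BJ)/def2-TZVP; 0.6 kcal/mol is the margin (how far that span reaches from its median); such a margin covers the move from one level to the other and says nothing of the error left at the second. On this step: -20.6 kcal/mol less 5.9 kcal/mol gives -26.5 kcal/mol, where B3LYP-D3(BJ)/def2-TZVP gives -26.9 kcal/mol, 0.4 kcal/mol away, inside the margin.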